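`FC(F)[C:6](=[CH2:4])[CH2:1][O:2][C:5]#[N:9]`

A difluoromethyl group sits on C6, the central carbon of a three-carbon chain. C6 carries a double bond to the methylene end C4 and a single bond to the methylene C1. C1 holds O2, and O2 holds the cyano group, with C5 bound to O2 and N9 at the outer end. The step as drawn is `FC(F)[C:6](=[CH2:4])[CH2:1][O:2][C:5]#[N:9]>>FC(F)[C:6]([CH2:4][N:9]=[C:5]=[O:2])=[CH2:1]`.

As drawn, from left to right, this step is a [3,3]-sigmatropic rearrangement of an allylic cyanate or thiocyanate to an isocyanate or isothiocyanate.

As drawn, N9-C4 forms and O2-C1 breaks. C6-C4 drops to a single bond, C5-N9 drops from a triple to a double bond, and C1-C6 and O2-C5 each rise to a double bond.

From the structures one would expect a cyclic shift of the six atoms C1, O2, C5, N9, C4 and C6, running in one stage through a single transition state. The forecaster reasoned that the isocyanate with its cumulated double bonds would be considerably more stable than the cyanate. The forecaster concluded that this large driving force would place the transition state early. The forecaster argued that O2-C1 would be a weak allylic bond and that N9 would be a poor nucleophile while still in a triple bond. The forecaster inferred that O2-C1 would change before N9-C4. The forecaster thought that the difluoromethyl group on C6 would draw electron density from the chain and raise the barrier slightly.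

Now to the path. The level is B3LYP-D3(BJ)/def2-SVP in the gas phase, the energies are given in electronic energy and a barrier is counted from the minimum at the reactant end of the path, unless something else is named. Bond orders are Wiberg bond orders in the IAO basis. The bonds to look at on the climb are N9-C4 and O2-C1. 24% into the stretch of the path in which the bonds change, the electronic energy at B3LYP-D3(BJ)/def2-SVP in the gas phase stands at 15.2 kcal/mol above the minimum at the reactant end of the path; N9-C4 is 2.49 Å long (bond order 0.12), O2-C1 is 1.86 Å long (0.51).

Where does the transition state lie? The transition state is reached at 34% of the stretch of the path in which the bonds change. The blind forecast that the transition state would be early holds: at the transition state the two forming and breaking bonds stand, on average, at 38% of their change in bond order; under 40% counts as early and over 60% as late, so it is early; the per cent of the stretch measures something else, the place on the way.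

How high is the barrier? The calculation arrives at a barrier that comes to 19.6 kcal/mol above the minimum at the reactant end of the path, in electronic energy at ωB97M-V/def2-TZVP//B3LYP-D3(BJ)/def2-SVP in the gas phase. Beside it stands a barrier that comes to 16.1 kcal/mol above the minimum at the reactant end of the path, in electronic energy at B3LYP-D3(BJ)/def2-SVP in the gas phase. The blind forecast of 26.0 kcal/mol for the barrier in electronic energy above the minimum at the reactant end of the path at B3LYP-D3(BJ)/def2-SVP in the gas phase came out 9.9 kcal/mol too high.

Do the two bonds change together or one after the other? The blind forecast that O2-C1 would change before N9-C4 along the path holds: along the path N9-C4 lags behind O2-C1. For each bond on its own, O2-C1 is half changed at 29% of the stretch of the path in which the bonds change, and N9-C4 is half changed at 60% of that stretch. On the form of the change, the blind forecast that the path would run in one stage holds: along the path the bonds change in one stage.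

The bonds to read once more are N9-C4 and O2-C1. 97% into the stretch of the path in which the bonds change, the electronic energy at B3LYP-D3(BJ)/def2-SVP in the gas phase stands at 15.4 kcal/mol below the minimum at the reactant end of the path; N9-C4 is 1.52 Å long (bond order 0.89), O2-C1 is 2.67 Å long (0.02).

The point at 97% of that stretch is not the path's end: its energy stands 15.5 kcal/mol above the minimum at the product end of the path. The step as a whole has a reaction energy that comes to -30.9 kcal/mol between the minima at the two ends of the path, in electronic energy at B3LYP-D3(BJ)/def2-SVP in the gas phase.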